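The trifluoromethyl member: `O=C1CC[N+:8](=[CH2:7])[N-:9]1.FC(F)(F)[C:2]#[CH:6]>>O=C1CC[N:8]2[CH2:7][C:2](C(F)(F)F)=[CH:6][N:9]12`. The cyclopropyl member: `O=C1CC[N+:8](=[CH2:7])[N-:9]1.C1CC1[C:2]#[CH:6]>>O=C1CC[N:8]2[CH2:7][C:2](C3CC3)=[CH:6][N:9]12`.

Each of the two reactions drawn here, read from left to right, is a 1,3-dipolar cycloaddition of an azomethine imine to an alkyne.

The same azomethine imine goes into the trifluoromethyl member and the cyclopropyl member. It is a five-membered ring built from a carbonyl carbon, two methylene carbons and the two nitrogens N8 and N9. N9 carries the formal negative charge and is bonded to the carbonyl carbon. N8 carries the formal positive charge and holds the methylene carbon C7, outside the ring, by a double bond. The partner in each member is a terminal alkyne, with a hydrogen on C6 and the varied group on C2.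

In both members two bonds form, C7-C2 and N9-C6, and no bond is drawn as breaking. C7-N8 drops to a single bond, and C2-C6, a triple bond in the alkyne, is a double bond in the product.

The one group that changes stands directly on C2, an atom that gains a bond: a trifluoromethyl group in the trifluoromethyl member, a cyclopropyl ring in the cyclopropyl member. Each product keeps the original ring and adds a second five-membered ring of N8, C7, C2, C6 and N9, the two rings sharing the bond between the nitrogens.

Either member's barrier starts from the separated molecules; the numbers compared are electronic energies in the gas phase; both levels use one set of geometries, optimised at B3LYP-D3(BJ)/def2-SVP; at 1.0 kcal/mol or less a gap counts as too close to call. At M06-2X/def2-TZVP the barrier is 4.5 kcal/mol for the trifluoromethyl member and 12.6 kcal/mol for the cyclopropyl member: the trifluoromethyl member has the lower barrier, by 8.1 kcal/mol. The trifluoromethyl member's barrier stands at 3.7 kcal/mol and the cyclopropyl member's at 11.3 kcal/mol at ωB97M-V/def2-TZVP: the trifluoromethyl member has the lower barrier, by 7.6 kcal/mol. The trifluoromethyl member's barrier moves by -0.8 kcal/mol from M06-2X/def2-TZVP to ωB97M-V/def2-TZVP, the cyclopropyl member's by -1.3 kcal/mol; the gap between the two, counted as the cyclopropyl member's barrier less the trifluoromethyl member's, changes from +8.1 kcal/mol to +7.6 kcal/mol, by 0.5 kcal/mol. Over 158 counted pairs, made of 167 reactions of this class, the same change of level moves a barrier by 1.0 kcal/mol in the median and a pair's gap by 0.2 kcal/mol, sizes without sign; eight of ten gaps move by 0.3 kcal/mol or less; among the 119 pairs with a called gap at M06-2X/def2-TZVP the order is the same at ωB97M-V/def2-TZVP for 119, the other way round for none and too close to call for none; the count takes in this pair too. Where a further pair of the class comes in, the gap at ωB97M-V/def2-TZVP is estimated as the gap at M06-2X/def2-TZVP, plus or minus 0.3 kcal/mol in eight cases of ten; a single barrier is another matter: its median move, 1.0 kcal/mol, is at least twice the gap's, 0.2 kcal/mol; these numbers leave aside how near either level comes to the truth. This pair's own move of the gap, 0.5 kcal/mol, lies beyond the 0.3 kcal/mol that covers eight cases of ten; and the order stands: the lower barrier is the trifluoromethyl member's at M06-2X/def2-TZVP and at ωB97M-V/def2-TZVP.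

How often such an estimate holds was counted on some computed cases of the class; for further cases it may hold less often.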